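The question is how high the barrier of the step below stands at each of several levels of theory on one set of geometries, and what its reaction energy is at each of them.

In the step `COC(=O)C[C:9]([C:5](C)=[CH2:4])=[N+:1]=[N-:8]>>COC(=O)C[C:9]1=[C:5](C)[CH2:4][N:8]=[N:1]1`, C9 is the diazo carbon. Besides N1 it carries two groups: a methylene that leads to the methyl ester, and C5. C5 bears a methyl group and is double-bonded to the methylene end C4. N1 holds the formal positive charge and N8, the terminal nitrogen, the formal negative charge. The two ends of the open chain are thus C4 and N8. C4-N8 is the new bond, and it closes a five-membered ring of C9, C5, C4, N8 and N1. In the drawn product, C5-C9 rises to a double bond, and C4-C5 and N1-C9 each drop to a single bond. The methyl group on C5 and the ester arm on C9 stay outside that ring.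

The step drawn here, read from left to right, is a 1,5-electrocyclisation of a vinyldiazo compound to a 3H-pyrazole.

The saddle point and the minima on both sides were optimised at B3LYP-D3(BJ)/def2-SVP. Every other level here is a single point on those geometries. What does going to each of them do to the barrier, and how high is the barrier at each? Read every energy as electronic energy at B3LYP-D3(BJ)/def2-SVP in the gas phase unless the sentence names something else, and every barrier as measured from the reactant at its lowest located minimum.

First comes B3LYP/6-31G(d): in electronic energy in the gas phase, the change from B3LYP-D3(BJ)/def2-SVP to B3LYP/6-31G(d)//B3LYP-D3(BJ)/def2-SVP lowers the barrier, counted from the reactant at its lowest located minimum, by 1.4 kcal/mol. Next, the dispersion term on its own: at B3LYP-D3(BJ)/def2-SVP, in electronic energy, the D3(BJ) dispersion term moves the barrier, counted from the reactant at its lowest located minimum, by 0.0 kcal/mol, which counts as about the same. The third case is PBE0-D3(BJ)/def2-TZVP: in electronic energy in the gas phase, the change from B3LYP-D3(BJ)/def2-SVP to PBE0-D3(BJ)/def2-TZVP//B3LYP-D3(BJ)/def2-SVP moves the barrier, counted from the reactant at its lowest located minimum, by 0.2 kcal/mol, which counts as about the same.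

As for the heights themselves, the barrier in electronic energy above the reactant at its lowest located minimum in the gas phase, always with the saddle point and the minima on both sides as optimised at B3LYP-D3(BJ)/def2-SVP, comes to 24.8 kcal/mol at B3LYP-D3(BJ)/def2-SVP, 23.4 kcal/mol at B3LYP/6-31G(d), 24.8 kcal/mol at B3LYP/def2-SVP and 24.6 kcal/mol at PBE0-D3(BJ)/def2-TZVP.

What remains is the energy of the closed ring against the open diazo compound. At the geometry's own level the calculation gives a reaction energy of -9.3 kcal/mol between the reactant and the product, each at its lowest located minimum, in electronic energy at B3LYP-D3(BJ)/def2-SVP in the gas phase. Next in line stands a reaction energy of -13.1 kcal/mol between the reactant and the product, each at its lowest located minimum, in electronic energy at B3LYP/6-31G(d)//B3LYP-D3(BJ)/def2-SVP in the gas phase. Then comes a reaction energy of -10.0 kcal/mol between the reactant and the product, each at its lowest located minimum, in electronic energy at B3LYP/def2-SVP//B3LYP-D3(BJ)/def2-SVP in the gas phase. The final entry is a reaction energy of -14.6 kcal/mol between the reactant and the product, each at its lowest located minimum, in electronic energy at PBE0-D3(BJ)/def2-TZVP//B3LYP-D3(BJ)/def2-SVP in the gas phase.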